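In the ring of `O=c1[cH:5][cH:8][cH:2][cH:7]o1`, C7 is bonded to the ring oxygen and C5 to the carbonyl carbon, with C2 and C8 between them. In `[CH:4]#[C:3]C(=O)N(C)C`, C3 carries the dimethylamide group and C4 carries a hydrogen at the end of the triple bond. Drawn as a whole, the step is `O=c1o[cH:7][cH:2][cH:8][cH:5]1.CN(C)C(=O)[C:3]#[CH:4]>>CN(C)C(=O)[C:3]1=[CH:4][C@H:7]2OC(=O)[C@@H:5]1[CH:8]=[CH:2]2`.

The step drawn here, read from left to right, is a Diels-Alder reaction of a 2-pyrone with an alkyne.

Two bonds form, C5-C3 and C7-C4. C8-C2 rises to a double bond. C5-C8 drops to a single bond, and C2-C7 drops to a single bond as well. In the structure on the right, the ring oxygen and the carbonyl carbon form a bridge between C7 and C5, and C3-C4 is a double bond with the dimethylamide group still on C3.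

The forecaster reasoned that the pyrone ring would have to give up its delocalisation. It reasoned that a moderately activated alkyne and a mismatched pairing of the ends should push the barrier up. The forecaster expected C7-C4 to change before C5-C3 because it mistook C7 for the richer end of the diene, which in this pyrone is C5. The forecaster judged that the transition state would be central because the loss of delocalisation would demand substantial progress. It concluded that the path would run in one stage through a single transition state.

For the two bonds that form, by bond order is meant the Wiberg bond order in the IAO basis, by charge the IAO charge. For the energies along the path, barriers are counted from the complex of the two partners; unless something else is named they are given in electronic energy, in the gas phase, at B3LYP-D3(BJ)/def2-SVP.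

How far apart are C5 and C3, and C7 and C4, on the way up?

At 24% of the stretch of the path in which the bonds change the electronic energy at B3LYP-D3(BJ)/def2-SVP in the gas phase is 22.7 kcal/mol above the complex of the two partners, with C5-C3 at 2.50 Å (bond order 0.13), C7-C4 at 2.27 Å (0.20).

Where does the transition state lie?

The transition state comes at 39% of the stretch of the path in which the bonds change. On its position, the blind forecast that the transition state would be central does not hold: the two forming bonds have made 34% of their change in bond order at the transition state, on average: by that measure (under 40% early, over 60% late) it is early; where it lies on the way, in per cent of the stretch, is another measure.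

How high is the saddle point? The calculation finds a barrier of 27.7 kcal/mol in electronic energy above the complex of the two partners at ωB97M-V/def2-TZVP//B3LYP-D3(BJ)/def2-SVP in the gas phase. Alongside it stands a barrier of 25.9 kcal/mol in electronic energy above the complex of the two partners at B3LYP-D3(BJ)/def2-SVP in the gas phase. The blind forecast of 25.0 kcal/mol for the barrier in electronic energy above the complex of the two partners at B3LYP-D3(BJ)/def2-SVP in the gas phase came out 0.9 kcal/mol too low, which counts as a hit.

Do C7-C4 and C5-C3 change together or one after the other?

C7-C4 is half changed at 44% of the stretch of the path in which the bonds change, and C5-C3 is half changed at 57% of that stretch. The blind forecast that C7-C4 would change before C5-C3 along the path has the numbers leaning in its favour: they put C7-C4 ahead, though not by enough on every measure for a firm call. As for the shape of the path, the forecast that the path would run in one stage holds: along the path the bonds change in one stage.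

Where do C5-C3 and C7-C4 stand past the saddle point?

At 76% of the stretch of the path in which the bonds change the electronic energy at B3LYP-D3(BJ)/def2-SVP in the gas phase is 2.9 kcal/mol above the complex of the two partners, with C5-C3 at 1.98 Å (bond order 0.69), C7-C4 at 1.65 Å (0.89).

At 76% of that stretch the path is not yet at its end: the energy there lies 29.5 kcal/mol above the minimum at the product end of the path. Then comes a reaction energy of -26.6 kcal/mol in electronic energy between the minima at the two ends of the path at B3LYP-D3(BJ)/def2-SVP in the gas phase.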